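How close can someone come to the barrier and the transition state of this reaction with nothing but the drawn structures to go on?

Let us begin with what the forecaster could see: the structures, the bonds that change, the level and the medium. It could see no number from the calculation. Here is the reaction in front of it: `C=CC[N:7]=[N+:5]=[N-:6].FC(F)(F)OC[C:1]#[CH:8]>>C=CC[n:7]1[n:5][n:6][c:1](COC(F)(F)F)[cH:8]1`. As drawn, from left to right, this step is a 1,3-dipolar cycloaddition of an azide to an alkyne. In this step, partner A is `C=CC[N:7]=[N+:5]=[N-:6]`, which bears N5, N6 and N7, and partner B is `[CH:8]#[C:1]COC(F)(F)F`, which bears C1 and C8.

Take the drawing slowly. The three nitrogens form a chain: N7 carries the allyl group, N5 in the middle bears the formal positive charge, and N6 at the end bears the formal negative charge. C1 and C8 are the two carbons of the triple bond. C1 carries the trifluoromethoxymethyl group and C8 carries a hydrogen. Two bonds form, N7-C8 and N6-C1, so a ring of five atoms closes, running N7, N5, N6, C1, C8 and back to N7. The carbon-carbon double bond of the allyl group is drawn alike on both sides.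

Now the forecaster's reasoning. The forecaster reasoned that both partners were essentially unactivated. It expected the barrier to come from the work of preparing them. The alkyne would have to bend and the azide would have to lose its linearity before bonding became effective. The two forming bonds were expected to be somewhat unequal. The forecaster mistook N6 for the more nucleophilic end, which in an azide is the substituted nitrogen (here N7), and reasoned that C1 would be the more electrophilic carbon, which would make N6-C1 the shorter bond. It thought that N7-C8 would lag because, by the same mistake, it took N7 to be less nucleophilic. The forecaster concluded that the transition state would be early, since both forming bonds would still be long and the reaction would be strongly exothermic.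

With that in mind, we can go to the saddle point itself, starting with its geometry. The optimised structure has N7-C8 measuring 2.15 Å at the transition state. The forecast of 2.30 Å for N7-C8 came out 0.15 Å too long, which counts as a hit. For the bond to the substituted carbon, the same structure has N6-C1 measuring 2.24 Å. The forecast of 2.15 Å for N6-C1 came out 0.09 Å too short, which counts as a hit. N7-C8 at the transition state, 2.15 Å, is shorter than N6-C1, 2.24 Å. The forecaster's guess that N6-C1 would be the shorter bond does not hold. For comparison, the path ends with N7-C8 measuring 1.36 Å at the product end of the path and N6-C1 measuring 1.36 Å.

Lengths are one measure of progress, and bond orders are another. Bond orders are Wiberg bond orders in the IAO basis and charges are IAO charges, at B3LYP-D3(BJ)/def2-SVP. At the saddle point the new bonds have a bond order of 0.29 for N7-C8 at the transition state and a bond order of 0.27 for N6-C1. The bonds that the partners bring along stand at a bond order of 1.47 for N7-N5, a bond order of 2.13 for N5-N6 and a bond order of 2.54 for C8-C1. The path has a single stage, and along the path N7-C8 and N6-C1 change together. The two new bonds give a synchronicity of 0.94 at the transition state. N7-C8 has made 22% of its change in bond order at the transition state, and N6-C1 has made 20% of its change in bond order. The two forming bonds have made 21% of their change in bond order on average. The blind forecast that the transition state would be early holds: the transition state is early.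

Next, the frontier orbitals of the separate partners. Partner A has the HOMO of partner A at -7.1 eV at B3LYP-D3(BJ)/def2-SVP and the LUMO of partner A at -0.8 eV at B3LYP-D3(BJ)/def2-SVP. Partner B has the HOMO of partner B at -8.0 eV at B3LYP-D3(BJ)/def2-SVP and the LUMO of partner B at 0.0 eV at B3LYP-D3(BJ)/def2-SVP. The gap from the HOMO of partner A to the LUMO of partner B at B3LYP-D3(BJ)/def2-SVP, 7.2 eV, and the gap from the HOMO of partner B to the LUMO of partner A at B3LYP-D3(BJ)/def2-SVP, 7.2 eV, are about the same.

That leaves the energies. The level is M06-2X/def2-TZVP//B3LYP-D3(BJ)/def2-SVP in the gas phase, the energies are given in electronic energy and a barrier is counted from the separated molecules, unless something else is named. What does it cost each partner to reach the saddle point? Partner A needs 17.0 kcal/mol of electronic energy to distort partner A into its transition-state shape at B3LYP-D3(BJ)/def2-SVP in the gas phase. Partner B needs 7.2 kcal/mol of electronic energy to distort partner B into its transition-state shape at B3LYP-D3(BJ)/def2-SVP in the gas phase. Set against these costs stands an electronic interaction energy of -13.4 kcal/mol between the two distorted partners at the transition state at B3LYP-D3(BJ)/def2-SVP in the gas phase. The 17.0 kcal/mol of electronic energy to distort partner A, the 7.2 kcal/mol of electronic energy to distort partner B and the electronic interaction energy of -13.4 kcal/mol between them add up to the barrier of 10.8 kcal/mol in electronic energy above the separated molecules at B3LYP-D3(BJ)/def2-SVP in the gas phase. Over the whole step the calculation has a reaction energy of -74.8 kcal/mol between the separate, relaxed molecules of the two sides, in electronic energy at M06-2X/def2-TZVP//B3LYP-D3(BJ)/def2-SVP in the gas phase. The climb itself comes to a barrier of 19.0 kcal/mol above the separated molecules, in electronic energy at M06-2X/def2-TZVP//B3LYP-D3(BJ)/def2-SVP in the gas phase. The blind forecast of 26.5 kcal/mol for the barrier in electronic energy above the separated molecules at M06-2X/def2-TZVP//B3LYP-D3(BJ)/def2-SVP in the gas phase came out 7.5 kcal/mol too high.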